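In `COc1ccccc1[SiH2:7][CH2:8][C:1]#[N:9]` the silicon atom Si7 carries two hydrogens, a 2-methoxyphenyl ring and the methylene carbon C8, and C8 is bonded to the nitrile carbon C1, which is triple-bonded to N9. The second member, `c1cncc([SiH2:7][CH2:8][C:1]#[N:9])c1`, has the same chain, and the ring on Si7 is a 3-pyridyl group. The step drawn for the first member is `COc1ccccc1[SiH2:7][CH2:8][C:1]#[N:9]>>COc1ccccc1[SiH2:7][N:9]=[C:1]=[CH2:8]`. Si7-N9 forms and Si7-C8 breaks, and the product `[CH2:8]=[C:1]=[N:9][SiH2:7]c1ccccc1OC` has Si7 on N9, with N9, C1 and C8 joined by two double bonds. The one change in the pair is the aryl group, and it stands directly on Si7, the atom at which both of these bonds change. In the first member the methoxy group occupies the ring position next to the silicon-bearing carbon. In the second, one ring carbon separates the ring nitrogen from the silicon-bearing carbon.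

The forecaster reasoned that the step should go more easily if silicon were more electrophilic. The electron-poor 3-pyridyl ring was expected to withdraw density from silicon and help it accept the nitrogen lone pair. The electron-rich 2-methoxyphenyl ring was expected to leave silicon less electrophilic. The forecaster concluded that the 3-pyridyl member would have the lower barrier. It reasoned that a spectator ring would limit the gap between the members.

Unless something else is named, barriers are counted from the reactant at its lowest located minimum and given in electronic energy, in the gas phase, at ωB97M-V/def2-TZVP//B3LYP-D3(BJ)/def2-SVP. On the direction of the effect, the blind forecast that the 3-pyridyl member would have the lower barrier holds: the barrier in electronic energy above the reactant at its lowest located minimum at ωB97M-V/def2-TZVP//B3LYP-D3(BJ)/def2-SVP in the gas phase for the 3-pyridyl member, 51.8 kcal/mol, is lower than that for the 2-methoxyphenyl member, 56.0 kcal/mol. The barrier in electronic energy above the reactant at its lowest located minimum at ωB97M-V/def2-TZVP//B3LYP-D3(BJ)/def2-SVP in the gas phase of the 3-pyridyl member lies 4.2 kcal/mol below that of the 2-methoxyphenyl member. The blind forecast of 1.5 kcal/mol for the gap by which the 3-pyridyl member would lie below the other, both barriers taken in electronic energy above the reactant at its lowest located minimum at ωB97M-V/def2-TZVP//B3LYP-D3(BJ)/def2-SVP in the gas phase, came out 2.7 kcal/mol too small.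

The transition states come next, and with them the bond forming at the atom that carries the ring. Bond orders are Wiberg bond orders in the IAO basis, at B3LYP-D3(BJ)/def2-SVP. At that bond, Si7-N9 at the transition state of the 3-pyridyl member, 2.19 Å, is shorter than that bond at the transition state of the 2-methoxyphenyl member, 2.26 Å. The breaking bond is the next one to look at, along with the progress of both bonds: the two members are about the same in the Si7-C8 distance and the mean share of their change in bond order that the two forming and breaking bonds have made, all at the transition state. Within each structure, at the transition state of the 2-methoxyphenyl member, Si7-N9 is less advanced than Si7-C8, and Si7-C8 is further along than Si7-N9 at the transition state of the 3-pyridyl member. The evenness of the two changes comes to a synchronicity of 0.48 at the transition state of the 2-methoxyphenyl member, against a synchronicity of 0.53 at the transition state of the 3-pyridyl member. As for the place on the path, the transition state is central in both members. Where the step ends, the reaction energy in electronic energy between the reactant and the product, each at its lowest located minimum at ωB97M-V/def2-TZVP//B3LYP-D3(BJ)/def2-SVP in the gas phase for the 2-methoxyphenyl member, 10.8 kcal/mol, and that for the 3-pyridyl member, 10.5 kcal/mol, are about the same. The pair can also be read with the energies of the geometry optimisation: the barrier in electronic energy above the reactant at its lowest located minimum at B3LYP-D3(BJ)/def2-SVP in the gas phase for the 2-methoxyphenyl member, 59.2 kcal/mol, is higher than that for the 3-pyridyl member, 54.8 kcal/mol.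

How does the barrier go with the Si7-N9 distance in this pair?

In this pair the lower barrier in electronic energy above the reactant at its lowest located minimum at ωB97M-V/def2-TZVP//B3LYP-D3(BJ)/def2-SVP in the gas phase goes with the shorter Si7-N9 distance at the transition state.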